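A: The forecaster could see the drawn structures, the list of bonds that change, the method and the medium. It could see no number of the calculation. The reactant is `O=[CH:1][N:3](O)[NH:6]O`, and the products are `O=[CH2:1]` and `O/[N:6]=[N:3]/O`.

B: What has to happen between those pictures?

A: C1-H6 forms, N6-H6 breaks, and N3-C1 breaks. In the reactant H6 sits on N6, N6 is bonded to N3, and N3 is bonded to C1. So the reacting atoms C1, N3, N6 and H6 make a ring of four atoms at the saddle point.

B: How did the forecaster argue toward a barrier?

A: The forecaster reasoned that a four-membered arrangement would let the orbitals line up poorly. It reasoned that the new nitrogen-nitrogen pi bond would give help only once N3 had mostly let go of C1. The forecaster thought that the hydroxyl groups on both nitrogens should weaken the bond from N3 to C1 in the reactant, and that they should stabilise the emerging diazene unit. The forecaster concluded that the barrier should be costly but below that of the worst four-centre eliminations.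

B: And the geometry?

A: The forecaster expected the bond from N3 to C1 to be stretched well beyond its reactant length. It expected the new bond from C1 to H6 to be long, with H6 shared about evenly between nitrogen and carbon. The forecaster judged that such a saddle point should be called central.

B: Then the saddle point itself. Where do the three bonds stand?

A: The calculation gives C1-H6 at 1.29 Å and N6-H6 at 1.57 Å and N3-C1 at 1.66 Å at the transition state.

B: Lengths alone say little about electrons. What of bond orders?

A: A word on terms: by bond order is meant the Wiberg bond order in the IAO basis, by charge the IAO charge, at B3LYP-D3(BJ)/def2-SVP on the data set's geometries. The calculation gives a bond order of 0.54 for C1-H6 at the transition state and a bond order of 1.15 for N3-N6. On the two breaking bonds: the bond order of N6-H6 at the transition state, 0.28, is smaller than that of N3-C1, 0.66. By both length and bond order, H6 lies further toward carbon than in the roughly even sharing that the forecaster expected.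

B: How far has each bond come?

A: On the forming bond: C1-H6 has made 59% of its change in bond order at the transition state. On the breaking ones: N6-H6 has made 68% of its change in bond order, and N3-C1 has made 44% of its change in bond order. Between these two, at the transition state, N3-C1 is less advanced than N6-H6. As a mean, on average the three forming and breaking bonds stand at 57% of their change in bond order at the transition state, and the calculation gives a synchronicity of 0.89 at the transition state.

B: Is H6 strongly charged there?

A: The calculation gives H6 with a charge of 0.08 e at the transition state and C1 with a charge of 0.18 e.

B: Now the energies. What convention?

A: This one: what follows is electronic energy at B3LYP-D3/TZVP in the gas phase wherever nothing else is named, with each barrier counted from the reactant as the data set optimised it on its own. The RGD1 data set reports no path followed from this saddle point at a DFT level; it assigned the saddle point to this reaction with a trained classifier; the energies, at B3LYP-D3/TZVP, are the set's own, and the bond orders and charges are ours, at B3LYP-D3(BJ)/def2-SVP on the set's geometries.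

B: How high is the climb?

A: The calculation gives a barrier in electronic energy at B3LYP-D3/TZVP in the gas phase (above the reactant as the data set optimised it on its own) that comes to 80.5 kcal/mol.

B: And the two sides against each other?

A: The calculation gives a 14.8 kcal/mol reaction energy in electronic energy at B3LYP-D3/TZVP in the gas phase (between the molecules of the two sides, each as the data set optimised it on its own). For the way back it gives a 65.8 kcal/mol reverse barrier in electronic energy at B3LYP-D3/TZVP in the gas phase (above the separate products, each as the data set optimised it on its own).

B: Then the verdicts, item by item. The barrier?

A: On the barrier: the blind forecast of 48.0 kcal/mol for the barrier in electronic energy at B3LYP-D3/TZVP in the gas phase (above the reactant as the data set optimised it on its own) was 32.5 kcal/mol too low.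

B: The forming bond?

A: On C1-H6: the blind forecast of 1.45 Å for C1-H6 at the transition state was 0.16 Å too long.

B: The bond from nitrogen to carbon?

A: On N3-C1: the forecast of 1.85 Å for N3-C1 was 0.19 Å too long.

B: And the character of the saddle point?

A: On its position: the blind forecast that the transition state would be central holds: the transition state is central.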